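Start with what sits on the reacting atoms, read off `Fc1ccc([C:6]#[N+:3][S-:2])cc1.CC(C)(C)[C:5]#[CH:1]>>CC(C)(C)[c:5]1[s:2][n:3][c:6](-c2ccc(F)cc2)[cH:1]1`: C6 carries a para-fluorophenyl ring, C5 a tert-butyl group and C1 a lone hydrogen, while N3 links C6 to S2, and S2 is the bare end of the chain. The step drawn here, read from left to right, is a 1,3-dipolar cycloaddition of a nitrile sulfide to an alkyne.

The nitrile sulfide is `Fc1ccc([C:6]#[N+:3][S-:2])cc1`. Its benzene ring has fluorine para to the ring carbon that holds C6. C6 is drawn triple-bonded to N3, N3 has a formal plus charge, and S2 has a formal minus charge, so the molecule as a whole is neutral. The alkyne is `[CH:1]#[C:5]C(C)(C)C`, a terminal one: the triple bond is C1-C5, with the hydrogen on C1 and, on C5, the quaternary carbon of the tert-butyl group with its three methyl groups.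

So a three-atom chain, C6, N3, S2, meets a two-atom unit, C1 and C5. Two bonds form, both between the molecules: C6-C1 and S2-C5. That pairing is fixed by the drawing: the chain's carbon end goes to the hydrogen-bearing alkyne carbon, and its sulfur end to the carbon with the tert-butyl group. C6-N3 and C1-C5, both drawn triple on the left, stand as ring bonds on the right. The nitrogen-sulfur link stays in place.

The product is `CC(C)(C)[c:5]1[cH:1][c:6](-c2ccc(F)cc2)[n:3][s:2]1`, an isothiazole: a five-membered ring of one sulfur, one nitrogen and three carbons, with the formal charges gone. C5 now bears S2 and the tert-butyl group, C6 bears N3 and the aryl ring, and C1, with its hydrogen, stands between them.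

Both barriers are electronic energies in the gas phase, counted from the separated molecules, on geometries from B3LYP-D3(BJ)/def2-SVP. 6.4 kcal/mol at B3LYP-D3(BJ)/def2-SVP, 11.3 kcal/mol at ωB97M-V/def2-TZVP: this step's barrier moves by +4.9 kcal/mol between the two. Over 298 steps of the class, computed alike, that change has a median of +3.9 kcal/mol; its middle eight tenths run from +3.2 kcal/mol to +5.3 kcal/mol: this step lies inside that span. The barrier at B3LYP-D3(BJ)/def2-SVP with the class's median added came within 1.4 kcal/mol of the barrier at ωB97M-V/def2-TZVP in eight of ten or more of these steps: allow for as much on a next step of the class. On this step itself 6.4 kcal/mol with the median added gives 10.3 kcal/mol, 1.0 kcal/mol from the 11.3 kcal/mol at ωB97M-V/def2-TZVP: within that allowance.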